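Question: in `C/[N:2]=[CH:9]\C.[H]/N=[C:1](/C)[NH2:5]>>[H]/N=[C:1](/C)[N:2](C)[CH:9](C)[NH2:5]`, how are the bonds C9-N5 and N2-C1 made and C1-N5 broken, and what is the barrier of that step? The bonds that change in this step: two carbon-nitrogen bonds form, a carbon-nitrogen bond breaks and a carbon-nitrogen double bond becomes a single bond; the members of its class, steps that start from two molecules, drawn from a public data set and recomputed here, share this pattern. The sorting looks at the changing bonds and at which of them share an atom, at nothing beyond in the molecules; the members hold up to 10 non-hydrogen atoms. The imine `C/[N:2]=[CH:9]\C` has a methyl group on N2, and N2 is double-bonded to C9, which carries a hydrogen and a methyl group. The amidine `[H]/N=[C:1](/C)[NH2:5]` has C1 as its central carbon, which carries a methyl group, an imino nitrogen with one hydrogen, and the amino nitrogen N5 with two hydrogens. Two bonds join the molecules: C9-N5 forms between the imine carbon and the amino nitrogen, and N2-C1 forms between the imine nitrogen and the amidine carbon. C1-N5 breaks, and C9-N2 drops to a single bond. At the saddle point, C1, N5, C9 and N2 form a ring of four atoms. In the product `[H]/N=[C:1](/C)[N:2](C)[CH:9](C)[NH2:5]`, C9 bears N2, N5, a methyl group and a hydrogen. N2 bears C1, C9 and its methyl group, C1 now has N2 in the place of N5, and N5 bears C9 and two hydrogens. In this class two molecules meet at the saddle point; level, geometries and harmonic frequencies: B3LYP-D3(BJ)/def2-SVP, gas phase; both barriers count from the separated molecules. No vibration is ever at rest; what all of them keep at absolute zero is the zero-point energy, and its change enters the barrier. In electronic energy the barrier is 48.2 kcal/mol, with zero-point energy 49.6 kcal/mol: this step's correction comes to +1.4 kcal/mol. Counted over 102 of the class's steps, the correction has a median of +1.2 kcal/mol; the middle four fifths reach from +0.1 kcal/mol to +1.9 kcal/mol; the step told here lies inside that range. An estimate for a further step of the class: its electronic barrier and 1.2 kcal/mol on top, give or take 1.1 kcal/mol; at least four counted steps in five bear that out. Here: 49.4 kcal/mol by the sum, 49.6 kcal/mol by the calculation: 0.2 kcal/mol apart, inside the margin.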